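At the reactant end of the path, before any bond has started to change, the two molecules are `CC(=O)C(=C=O)C(C)C` and `CC#CC`. The labelled reaction is `CC(C)[C:4]([C:7](C)=[O:8])=[C:10]=[O:2].C[C:3]#[C:1]C>>CC(C)[c:4]1[c:7](C)[o:8][c:3](C)[c:1](C)[c:10]1=[O:2]`. As drawn, from left to right, this step is a [4+2] cycloaddition of an alpha-oxoketene with an alkyne to a 4H-pyran-4-one.

In the alpha-oxoketene, C4 carries three things: an isopropyl group, the acetyl carbon C7, and a double bond to the ketene carbon C10. C7 bears a methyl group and is double-bonded to O8. C10 is double-bonded to O2 and bears nothing else. The reacting stretch of this molecule runs O8, C7, C4, C10: a chain of four atoms with an oxygen at one end and the ketene carbon at the other. The alkyne supplies two further atoms, C3 and C1, joined by a triple bond, each with a methyl group as its one substituent. Neither alkyne carbon bears a hydrogen.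

Two bonds form. O8-C3 joins the oxygen end of the chain to one alkyne carbon, and C10-C1 joins the ketene carbon to the other alkyne carbon. These two new bonds close the ring. No bond is drawn as breaking outright, and no atom leaves: every atom of both reactants is found in the product. The remaining changes are changes of bond order along the chain and the alkyne. O8-C7 drops to a single bond. C7-C4 rises to a double bond. C4-C10 drops to a single bond. C3-C1 drops to a double bond. O2 stays on C10, which is now the ring carbonyl carbon.

The product `C[c:3]1[o:8][c:7](C)[c:4](C(C)C)[c:10](=[O:2])[c:1]1C` has a six-membered ring of five carbons and one oxygen. Going round it from the oxygen, the atoms are O8, C3, C1, C10, C4 and C7. The groups stay on the atoms that carried them: a methyl group on C3, a methyl group on C1, the isopropyl group on C4 and a methyl group on C7. Every ring carbon except C10 bears an alkyl group.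

A bond's progress is the share made of its change in Wiberg bond order from end to end of the path; the energies, electronic, in the gas phase, at B3LYP-D3(BJ)/def2-SVP, count from the complex of the two partners. 21.4 kcal/mol is the barrier, -56.8 kcal/mol the reaction energy. The saddle point has O8-C3 at 2.37 Å (bond order 0.11) and C10-C1 at 1.89 Å (bond order 0.46). There the two forming bonds have come 27% of their way on the mean; in its class, 102 steps computed alike, the median is 24% and eight of ten lie between 15% and 27%: this step lies at the upper edge of that span, within a point of its end. Cut in two at their median reaction energy, -58.8 kcal/mol, these steps part so: the more downhill half has its saddle points at a median of 21%, the other half at 26%: in this class the bonds have come less far at the saddle points of the more downhill steps; this step is of the less downhill half. From class to class: of the 116 classes computed alike, the third whose median reaction energies are the most downhill (-107.7 kcal/mol to -31.9 kcal/mol) has its classes' saddle points at a median of 27%, the middle third 40%, the third at the uphill end (-6.0 kcal/mol to +37.8 kcal/mol) 51%; this step's class, at -58.8 kcal/mol, is of the first third; for related steps textbooks know this direction, the more downhill the earlier the saddle point, as the Hammond postulate. Over the steps of this step's class the bond in O8-C3's place is the further along at the saddle point in 0 of every 100, the one in C10-C1's place in 81; in 19 the two are level or no call can be made; in this step C10-C1 is the further along. A next step of this step's class has 9 points to allow for around the class's median: eight of ten or more of its steps keep within that; less far the more downhill that next step is.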